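In `[H]/N=[CH:8]/[C:6](O)=[C:7](/N)O>>N=[C:8]=[C:6](O)[CH:7](N)O`, the bond to be made is C7-H8 and the bond to be broken is C8-H8. The steps classed with this one are steps that start from one molecule, taken from a public data set and computed anew; they share one pattern of bonds with it: a carbon-hydrogen bond forms, a carbon-hydrogen bond breaks, a carbon-carbon single bond becomes a double bond and a carbon-carbon double bond becomes a single bond. The sorting looks at the changing bonds and at which of them share an atom, at nothing beyond in the molecule; the members hold up to 8 non-hydrogen atoms.

What is the reactant? It is an open chain of three carbons, C8, C6 and C7. C8 stands at one end, with a double bond to an imine nitrogen, the hydrogen H8 and a single bond to C6. C6, the middle carbon, bears a hydroxyl group and a double bond to C7. C7, at the other end, bears an amino group and a hydroxyl group.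

Which atoms take part in the exchange? H8 stands on C8 in the reactant and on C7 in the product, two bonds along the chain. C6 lies between these two carbons, and both of its carbon-carbon bonds change: C6-C8 rises to a double bond, and C7-C6 drops to a single bond. At the saddle point, H8, C8, C6 and C7 form a ring of four atoms.

What is new in the product `N=[C:8]=[C:6](O)[CH:7](N)O`? C8 now bears no hydrogen and stands between two double bonds, and C7 bears the former H8 beside its amino and hydroxyl groups.

One level throughout, B3LYP-D3(BJ)/def2-SVP, gas phase, geometries and harmonic frequencies included; in this class one molecule passes through the saddle point; each barrier is taken from the minimum at the reactant end of the path. Vibrations keep half a quantum each even at absolute zero: the zero-point energy; its change on the way to the saddle point goes into the barrier. In electronic energy the barrier is 79.2 kcal/mol, with zero-point energy 74.5 kcal/mol: this step's correction comes to -4.7 kcal/mol.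

194 steps counted for the class: a median correction of -4.1 kcal/mol, four in five between -4.6 kcal/mol and -3.4 kcal/mol; this step's correction lies under that range. Taking 4.1 kcal/mol off the electronic barrier of each of these steps gave the one with zero-point energy to within 0.7 kcal/mol in at least four cases in five: the margin to keep. For this step the median correction gives 75.1 kcal/mol, the computed barrier 74.5 kcal/mol: a gap of 0.6 kcal/mol, inside the margin; the margin is the longer of that range's two sides from the median, so a step beyond the end nearer the median can still lie inside it.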